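On the left of `O=[C:8]1[O:3][C@H:6]2C[C@@H:1]12>>C1[CH:6]=[CH:1]1.O=[C:8]=[O:3]`, C8 carries a carbonyl oxygen, C1 and C6 each carry one hydrogen, and a methylene group bridges C1 and C6. In this step a carbon-carbon bond breaks, a carbon-oxygen bond breaks, a carbon-carbon single bond becomes a double bond and a carbon-oxygen single bond becomes a double bond; the steps of its class, steps that start from one molecule, taken from two public data sets and computed anew, all share this pattern of bonds between the same elements. The sorting looks at the changing bonds and at which of them share an atom, at nothing beyond in the molecule; the members hold up to 9 non-hydrogen atoms. The starting material is a bicyclic lactone: a four-membered lactone ring of C8, O3, C6 and C1 shares C1 and C6 with a cyclopropane ring that the methylene carbon completes. The carbonyl carbon C8 is bonded to C1 on one side and to the ring oxygen O3 on the other, and O3 is bonded to C6, so the ester group spans the two ring-fusion carbons. C8-C1 breaks and O3-C6 breaks, which releases the ester group from the hydrocarbon frame. C6-C1 rises to a double bond, and the hydrocarbon product is cyclopropene, with C1 and C6 now each bearing one hydrogen and the double bond between them. C8-O3 rises to a double bond, and C8 now bears two doubly bonded oxygens in carbon dioxide, the second product. In the calculation, the transition state has C8, O3, C6 and C1 as a ring of four atoms. Gas phase, electronic energies, barriers from the minimum at the reactant end of the path; the geometries come from B3LYP-D3(BJ)/def2-SVP. -0.8 kcal/mol: by so much this step's barrier moves from M06-2X/def2-TZVP, 55.5 kcal/mol, to ωB97M-V/def2-TZVP, 54.7 kcal/mol. The class's own record, 99 steps computed alike: a median move of -0.9 kcal/mol, eight of ten from -1.5 kcal/mol to +0.7 kcal/mol: this step lies inside that span. The class's median move, -0.9 kcal/mol, is smaller than the allowance, so it is the allowance that counts; the barrier at ωB97M-V/def2-TZVP of a next step computed alike is estimated by its barrier at M06-2X/def2-TZVP with the class's median added, give or take 1.6 kcal/mol: of the steps counted, eight of ten or more bear that out. This step's own two misses: 0.8 kcal/mol with nothing added, 0.1 kcal/mol with the median added (54.6 kcal/mol against 54.7 kcal/mol); the second is within the allowance. The 99 steps counted include this step.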